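The case is a pyrazole acid, shown here as `c1([c:8]([CH3:5])[c:7]([n:10](-[c:2]2ccc(c[cH:6]2)Cl)n1)-[c:9]1[cH:4]cc(c[c:3]1[O:11]C)OC)C(O)=O`. From the chlorine at one end, the path crosses a benzene ring to C2, the carbon opposite that chlorine, and passes along N10-C2 into the pyrazole. That ring holds a carboxylic acid on the carbon next to C8 and leaves the path at C7, which lies between N10 and C8. From C7, the bond C7-C9 leads to a second benzene ring, with methoxy groups on C3 and on the carbon opposite C9. This bond is the moving part. The motion is the passage of two linked aromatic rings through one plane. Next to the axis, N10 bears an aryl ring, C8 bears a methyl group, C4 bears a hydrogen and C3 bears a methoxy group. Energies and geometries stem from OrbMol v2, a neural network potential.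

The forecaster, given only the drawing and the motion, began from the crowding on both sides of C7-C9. At the start the rings were judged to sit far from coplanar, though short of perpendicular, with the methyl group on C8 pushing against H4 or O11, while the chlorophenyl ring, itself twisted, lay partly face-on to the dimethoxyphenyl ring and drew the angle in. The forecaster took the edge where O11 is forced against the chlorophenyl ring on N10 as the harder part of the passage, and the meeting of the methyl group on C8 with H4 as a moderate clash. Reliefs were then counted: the chlorophenyl ring could turn and present its face, and the methoxy methyl could point away. The outer angles of the pyrazole were also thought to leave extra room, bond angles could splay and the rings could bend a little, whereas the flat form was expected to repay very little through conjugation. On that reasoning the barrier was placed well below that of a fully locked biaryl, yet still substantial.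

The calculation followed the path from the starting conformer through the saddle point to the end. Going through the plane brings C8 past C4 and N10 past C3. The twist about C7-C9 is about 55° before the turn, 5° at the saddle point and about 60° after the turn. On the twist at the start the forecaster offered 66°, which is about 11° too wide. At the transition state, where C8 meets C4, H5···H4 is down to 1.99 Å, and on the edge where N10 faces C3, the closest contact at the transition state is C2···O11 at 2.54 Å. C7-C9 reads 1.49 Å at the saddle point, against 1.47 Å before the turn and 1.47 Å after the turn, and at the saddle point the angle C7-C9-C3 comes to 127°; it is 121° before the turn and 121° after the turn. As a further coordinate, the dihedral angle C8-C7-C9-C3 measures 179° at the transition state. Along the same path, N10-C2 turns as well on the way. The potential imitates ωB97M-V in def2-TZVPD. What does the passage cost? Numbers mean gas-phase electronic energy, measured from the starting minimum, save where noted. The path demands a climb of 17.5 kcal/mol in electronic energy to the saddle point, and the same saddle point sets a free energy barrier of 18.8 kcal/mol at 298 K (low modes after Grimme). The path started from one starting conformer. For the barrier in electronic energy the guess came to 13.0 kcal/mol, 4.5 kcal/mol too low. End minus start is 0.1 kcal/mol in electronic energy, too little to call one the lower, and in free energy at 298 K the end lies at 0.0 kcal/mol against the start. Only this passage was computed, not the one that brings C8 past C3.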